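The ring of `C[c:11]1[n:9][cH:7][cH:6][n:8][n:4]1` has six members, and its methyl group stands on C11, the carbon between N4 and N9. Opposite C11 in the ring lies C6, which carries a hydrogen and has N8 and C7 as neighbours. The alkene `C[C:3](C)=[CH2:1]` has two different ends: C3 carries two methyl groups, and C1 is a methylene end. The whole step is written `C[c:11]1[n:9][cH:7][cH:6][n:8][n:4]1.C[C:3](C)=[CH2:1]>>C[C@:11]12[N:9]=[CH:7][C@H:6]([N:8]=[N:4]1)[C:3](C)(C)[CH2:1]2`. Two bonds form, C11-C1 and C6-C3, so the ring carbon with the methyl group meets the methylene end, and the ring carbon with the hydrogen meets the alkene carbon with two methyl groups. The step drawn here, read from left to right, is a Diels-Alder reaction of an azine with an alkene. In the product, C11 and C6 are bridgeheads, and three bridges of two atoms each link them: N4-N8, N9-C7 and C1-C3. N4-N8 and N9-C7 each rise to a double bond. C1-C3, C11-N4, N8-C6, C11-N9 and C7-C6 each drop to a single bond.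

The saddle point of this step and the minima on both sides were optimised at B3LYP-D3(BJ)/def2-SVP, and every other level is a single point on those geometries. How high is the barrier to joining the two molecules at these atoms? What becomes of that number when the geometries stay as they are and the level of theory changes? And how far apart do the levels place the two sides of the step?

Barriers are counted from the separated molecules; unless something else is named they are given in electronic energy, in the gas phase, at B3LYP-D3(BJ)/def2-SVP. The place to begin is the dispersion term of the geometry's own level. At B3LYP-D3(BJ)/def2-SVP, in electronic energy, the D3(BJ) dispersion term lowers the barrier, counted from the separated molecules, by 11.0 kcal/mol. The shifts on going to the single-point levels come next. Set against B3LYP-D3(BJ)/def2-SVP, B3LYP/6-31G(d)//B3LYP-D3(BJ)/def2-SVP raises the barrier, counted from the separated molecules, by 10.5 kcal/mol, both in electronic energy in the gas phase. Next in line, set against B3LYP-D3(BJ)/def2-SVP, M06-2X/def2-TZVP//B3LYP-D3(BJ)/def2-SVP raises the barrier, counted from the separated molecules, by 3.0 kcal/mol, both in electronic energy in the gas phase. Finally, set against B3LYP-D3(BJ)/def2-SVP, ωB97X-D/def2-SVP//B3LYP-D3(BJ)/def2-SVP raises the barrier, counted from the separated molecules, by 2.3 kcal/mol, both in electronic energy in the gas phase.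

The barriers themselves come next, in the same order. The starting point is a barrier in electronic energy above the separated molecules at B3LYP-D3(BJ)/def2-SVP in the gas phase that comes to 17.6 kcal/mol. Next comes a barrier in electronic energy above the separated molecules at B3LYP/def2-SVP//B3LYP-D3(BJ)/def2-SVP in the gas phase that comes to 28.6 kcal/mol. Behind it stands a barrier in electronic energy above the separated molecules at B3LYP/6-31G(d)//B3LYP-D3(BJ)/def2-SVP in the gas phase that comes to 28.2 kcal/mol. Then there is a barrier in electronic energy above the separated molecules at M06-2X/def2-TZVP//B3LYP-D3(BJ)/def2-SVP in the gas phase that comes to 20.6 kcal/mol. The last of the barriers is a barrier in electronic energy above the separated molecules at ωB97X-D/def2-SVP//B3LYP-D3(BJ)/def2-SVP in the gas phase that comes to 19.9 kcal/mol.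

Now the two sides of the step, the separated molecules and the bicyclic product, in that order of levels once more. The starting point here is a reaction energy of -12.5 kcal/mol in electronic energy between the separate, relaxed molecules of the two sides at B3LYP-D3(BJ)/def2-SVP in the gas phase. Next comes a reaction energy of -2.1 kcal/mol in electronic energy between the separate, relaxed molecules of the two sides at B3LYP/def2-SVP//B3LYP-D3(BJ)/def2-SVP in the gas phase. Behind it stands a reaction energy of -3.2 kcal/mol in electronic energy between the separate, relaxed molecules of the two sides at B3LYP/6-31G(d)//B3LYP-D3(BJ)/def2-SVP in the gas phase. Then there is a reaction energy of -14.0 kcal/mol in electronic energy between the separate, relaxed molecules of the two sides at M06-2X/def2-TZVP//B3LYP-D3(BJ)/def2-SVP in the gas phase. The last entry is a reaction energy of -18.3 kcal/mol in electronic energy between the separate, relaxed molecules of the two sides at ωB97X-D/def2-SVP//B3LYP-D3(BJ)/def2-SVP in the gas phase.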